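`CO/[CH:8]=[CH:3]/[CH:5]=[CH2:7].C[C:6](c1ccco1)=[S:2]>>CO[C@@H:8]1[CH:3]=[CH:5][CH2:7][C@:6](C)(c2ccco2)[S:2]1`

`CC(=O)O/[CH:8]=[CH:3]/[CH:5]=[CH2:7].C[C:6](c1ccco1)=[S:2]>>CC(=O)O[C@@H:8]1[CH:3]=[CH:5][CH2:7][C@:6](C)(c2ccco2)[S:2]1`

The two reactions drawn here belong to one class: read from left to right, each is a hetero-Diels-Alder reaction of a diene with a thiocarbonyl compound.

Same in both: the partner. It is a thioketone, with the thiocarbonyl carbon C6 double-bonded to the sulfur S2 and carrying a methyl group and a furan ring, attached through the ring carbon next to the furan oxygen. Also the same in both: the diene's skeleton, a four-carbon chain with double bonds C7-C5 and C3-C8 joined by the single bond C5-C3. C7 is the bare methylene end and C8 the substituted end.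

Two bonds form in each reaction. C7-C6 forms between the methylene end and the thiocarbonyl carbon, and C8-S2 forms between the substituted end and the sulfur. No bond breaks as drawn. C6-S2 drops to a single bond, C7-C5 drops to a single bond and C3-C8 drops to a single bond, while C5-C3 rises to a double bond.

The one changed group sits directly on C8, bound through an oxygen atom, and C8 is itself one end of a new bond. In the methoxy member that oxygen carries a methyl group; in the acetoxy member it carries an acetyl group.

Each product is a six-membered ring made of S2, C8, C3, C5, C7 and C6. In it, C8 holds a hydrogen, the changed group, C3 and S2, and C6 holds the methyl group, the furan ring, C7 and S2. Both carbons are drawn as stereocentres.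

The level B3LYP-D3(BJ)/def2-SVP and the gas phase apply to every barrier here; no lower barrier is named where the two lie within 1.0 kcal/mol; the zero of both barriers is the separated molecules; both kinds of energy are computed on one set of geometries, optimised at B3LYP-D3(BJ)/def2-SVP, with the harmonic frequencies from there; 298.15 K and 1 atm, ideal gas, are the conditions of the free energies; from two separated molecules a barrier in free energy also counts the free motion that is lost when the two move as one at the saddle point, which the electronic energy leaves out.

The methoxy member's barrier stands at 7.2 kcal/mol and the acetoxy member's at 7.9 kcal/mol in electronic energy: the two lie 0.7 kcal/mol apart, too close to call.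

In free energy, the methoxy member has a barrier of 21.2 kcal/mol and the acetoxy member one of 23.0 kcal/mol: the methoxy member has the lower barrier, by 1.8 kcal/mol.

The change from electronic energy to free energy moves the methoxy member's barrier by +14.0 kcal/mol and the acetoxy member's by +15.1 kcal/mol; the acetoxy member's barrier less the methoxy member's makes a gap of +0.7 kcal/mol before the change and of +1.8 kcal/mol after, a move of 1.1 kcal/mol.

Taking the counted pairs of the class together, 80 pairs of 107 reactions, the same change of the kind of energy moves a barrier by 14.8 kcal/mol in the median and a pair's gap by 0.2 kcal/mol, sizes without sign; eight of ten gaps move by 0.6 kcal/mol or less; the order that is called in electronic energy, in 57 pairs, stands in free energy in 54, is turned round in none and is too close to call in 3; this pair is among those counted.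

Should a further pair of this class come up, what the gap is in electronic energy serves as the estimate in free energy, and eight of ten stay within 0.6 kcal/mol of that; against a gap's 0.2 kcal/mol, a barrier's own median move is 14.8 kcal/mol: twice as much or more; these numbers leave aside how near the harmonic treatment comes to the truth.

Worked on this pair: a move of 1.1 kcal/mol, beyond the allowance of 0.6 kcal/mol; and an order that cannot be called in electronic energy is called in free energy: the lower barrier is the methoxy member's.

How often such an estimate holds was counted on some computed cases of the class; for further cases it may hold less often.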